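`COC(=O)[C:2]1=[C:3](C)[CH2:9][S@@:7](=O)[O:6][CH2:5]1>>COC(=O)[C:2]([C:3](C)=[CH2:9])=[CH2:5].O=[S:7]=[O:6]`

`C[C:3]1=[C:2](Br)[CH2:5][O:6][S@:7](=O)[CH2:9]1>>C[C:3]([C:2](Br)=[CH2:5])=[CH2:9].O=[S:7]=[O:6]`

Taken from left to right as drawn, each of the two reactions is a retro-hetero-Diels-Alder loss of sulfur dioxide from a sultine to a diene.

The single change between the two structures is the group on C2: the methoxycarbonyl member carries a methoxycarbonyl group at that atom, the bromo member a bromine atom. On the left-hand side of each reaction stands one molecule, a sultine with a six-membered ring of the atoms C2, C3, C9, S7, O6 and C5, in which C2 and C3 are joined by a double bond and S7 also bears an oxygen atom outside the ring. On the right-hand side stand two molecules: an open-chain diene with the carbon chain C5, C2, C3, C9, and sulfur dioxide, which holds S7 and O6. The same bonds change in both members. C9-S7 breaks and C5-O6 breaks, which opens the ring. C9-C3 rises to a double bond, C2-C5 rises to a double bond, O6-S7 rises to a double bond, and C3-C2 drops to a single bond. On each side the changed group sits directly on C2, an atom whose bonds change: in the sultine C2 is a ring atom bonded to C3 and C5, and in the diene it is the inner carbon that links the C2-C5 double bond to C3.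

At neither level is a structure relaxed again: reactants and products stand as optimised at B3LYP-D3(BJ)/def2-SVP; a reaction energy is, for both members, the difference between the separate, relaxed molecules of the two sides, left-hand side subtracted from right-hand side; which member has the lower, that is the more negative, reaction energy is said only for differences above 1.0 kcal/mol; gas phase and electronic energy are common to the four reaction energies.

At B3LYP/def2-SVP the methoxycarbonyl member shows a reaction energy of 10.2 kcal/mol, the bromo member one of 11.8 kcal/mol: a difference of 1.6 kcal/mol, and the methoxycarbonyl member lies lower.

At B3LYP-D3(BJ)/def2-SVP, 16.9 kcal/mol is computed as the reaction energy of the methoxycarbonyl member, 18.3 kcal/mol as that of the bromo member: the methoxycarbonyl member is lower in reaction energy by 1.4 kcal/mol.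

The difference, the bromo member's reaction energy less the methoxycarbonyl member's, is itself a reaction energy: that of a formal exchange, the bromo member's reaction run forwards and the methoxycarbonyl member's run backwards.

Putting B3LYP-D3(BJ)/def2-SVP in place of B3LYP/def2-SVP shifts the methoxycarbonyl member's reaction energy by +6.7 kcal/mol and the bromo member's by +6.5 kcal/mol; that takes the difference from +1.6 kcal/mol to +1.4 kcal/mol: a change of 0.2 kcal/mol.

In this class, where 306 pairs of 266 reactions are counted, the median shift of a reaction energy is 7.6 kcal/mol in size, the median change of a difference 0.2 kcal/mol; eight in ten differences change by 0.7 kcal/mol or less; ranking is possible at B3LYP/def2-SVP for 151 pairs: at B3LYP-D3(BJ)/def2-SVP the ranking comes out the same in 142, opposite in none, too close to call in 9; this pair is one of the pairs counted for the class.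

On a further pair from this class, the difference at B3LYP/def2-SVP serves as the estimate at B3LYP-D3(BJ)/def2-SVP, to within 0.7 kcal/mol eight times out of ten; the ranking is kept in 142 of 151 ranked pairs; single reaction energies are shifted at least twice as much, 7.6 kcal/mol against 0.2 kcal/mol in the median; the accuracy of either level is not what these counts test.

Carried over unchanged, this pair's difference would be off by 0.2 kcal/mol, within the 0.7 kcal/mol allowed; the ranking is the same both times: the methoxycarbonyl member lies lower at B3LYP/def2-SVP and at B3LYP-D3(BJ)/def2-SVP.

How often such an estimate holds was counted on some computed cases of the class; for further cases it may hold less often.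

Oxidised sulfur needs a larger basis than def2-SVP. With the geometries unchanged, a better level, ωB97M-V/def2-TZVP, gives reaction energies of +9.9 kcal/mol for the methoxycarbonyl member and +11.3 kcal/mol for the bromo member.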